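Start with two molecules, the azide `Fc1ccc([N:1]=[N+:3]=[N-:6])cc1` and the alkyne `COC(=O)C[C:5]#[CH:8]`. Both paths use these same two molecules, and both close a five-membered ring. What differs is which end meets which.

Read the ends off the drawing. In the azide, N1 carries the fluorophenyl ring, N3 stands in the middle and N6 is the bare terminal nitrogen. In the alkyne, C5 carries the methylene group with the ester behind it, while C8 carries a hydrogen. Each nitrogen end has to find a carbon end, and there are two ways to pair them off.

One pairing is drawn as `Fc1ccc([N:1]=[N+:3]=[N-:6])cc1.COC(=O)C[C:5]#[CH:8]>>COC(=O)C[c:5]1[n:6][n:3][n:1](-c2ccc(F)cc2)[cH:8]1`. N1-C8 forms and N6-C5 forms, and the product is `COC(=O)Cc1cn(-c2ccc(F)cc2)nn1`. The substituted carbon now sits on the terminal nitrogen. The other pairing is `Fc1ccc([N:1]=[N+:3]=[N-:6])cc1.COC(=O)C[C:5]#[CH:8]>>COC(=O)C[c:5]1[n:1](-c2ccc(F)cc2)[n:3][n:6][cH:8]1`. Here N1-C5 forms and N6-C8 forms, and the product is `COC(=O)Cc1cnnn1-c1ccc(F)cc1`. The substituted carbon now sits on the substituted nitrogen, right beside the fluorophenyl ring. The two products are isomers, and anyone making one of them wants to know which pairing the calculation favours.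

For the bonds followed below, the bond orders are of Wiberg's kind, in the IAO basis, at B3LYP-D3(BJ)/def2-SVP. Two questions stand open. How high is the pass on each path? And do the two new bonds of a path form evenly on the way up?

Take the terminal nitrogen pairing to begin with. At the top of the pass, the optimised structure has lengths of 2.20 Å for N1-C8 and 2.18 Å for N6-C5 at the transition state of the substituted carbon at terminal nitrogen path. N1-C8 has made 22% of its change in bond order, and N6-C5 has made 22% of its change in bond order. Set against each other, N6-C5 and N1-C8 are about equally far along at the transition state of the substituted carbon at terminal nitrogen path.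

Now the other pairing, with its new bonds crossed over. The computed structure at the top of this pass has lengths of 2.27 Å for N1-C5 and 2.08 Å for N6-C8 at the transition state of the substituted carbon at substituted nitrogen path. N1-C5 has made 20% of its change in bond order, and N6-C8 has made 25% of its change in bond order.

That leaves the height of each pass, the number anyone planning this reaction looks for. Unless something else is named, barriers are counted from the separated molecules and given in electronic energy, in the gas phase, at ωB97M-V/def2-TZVP//B3LYP-D3(BJ)/def2-SVP. Set side by side, from the substituted carbon at substituted nitrogen path to the substituted carbon at terminal nitrogen path the barrier in electronic energy above the separated molecules at ωB97M-V/def2-TZVP//B3LYP-D3(BJ)/def2-SVP in the gas phase goes up by 2.0 kcal/mol, from 17.8 kcal/mol to 19.8 kcal/mol. As for the choice between the two pairings, the substituted carbon at substituted nitrogen path is favoured over the substituted carbon at terminal nitrogen path, of the paths computed.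

Where along the way to the ring do the two saddle points lie? The transition state is early in both paths.

And how do the two new bonds compare in length within each structure? For the pairing with the even bonds, N1-C8 at the transition state of the substituted carbon at terminal nitrogen path, 2.20 Å, and N6-C5, 2.18 Å, are about the same. In the crossed pairing, N6-C8 at the transition state of the substituted carbon at substituted nitrogen path, 2.08 Å, is shorter than N1-C5, 2.27 Å.

What about the two products themselves? The reaction energy in electronic energy between the separate, relaxed molecules of the two sides at ωB97M-V/def2-TZVP//B3LYP-D3(BJ)/def2-SVP in the gas phase on the substituted carbon at substituted nitrogen path, -73.6 kcal/mol, is higher than that on the substituted carbon at terminal nitrogen path, -75.0 kcal/mol.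

Last, the method that supplied the structures gives barrier heights of its own: the barrier in electronic energy above the separated molecules at B3LYP-D3(BJ)/def2-SVP in the gas phase on the substituted carbon at terminal nitrogen path, 14.3 kcal/mol, is higher than that on the substituted carbon at substituted nitrogen path, 10.9 kcal/mol.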